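Let us look at what sits on and next to the reacting atoms in `O=[N+]([O-])c1ccc([C:9]#[N+:8][CH2-:7])cc1.C=[C:1]=[CH2:4]>>C=[C:1]1[C:9](c2ccc([N+](=O)[O-])cc2)=[N:8][CH2:7][CH2:4]1`. On the left we have a chain of three atoms: C9, N8 and C7. C9 carries a benzene ring, and that ring bears a nitro group at the position opposite. N8 has the formal positive charge, and C7 is a methylene end with the formal negative charge. The second partner, `C=[C:1]=[CH2:4]`, is a chain of three carbons joined by two double bonds. Its central carbon is C1, and C4 is one of its methylene ends; the other end carries no label.

Two bonds form, C9-C1 and C7-C4. C1-C4 drops to a single bond, and N8-C9 drops from a triple to a double bond. The partners close a ring of five atoms, C1, C9, N8, C7 and C4, and C1 keeps its double bond to the unlabelled methylene end, which now stands outside the ring. As drawn, from left to right, this step is a 1,3-dipolar cycloaddition of a nitrile ylide to an alkene.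

Now we want a height for this step, and that brings in the level of theory. We optimise the saddle point and the minima on both sides once, at B3LYP-D3(BJ)/def2-SVP; each other level we use is a single point on those structures. Here the level is B3LYP-D3(BJ)/def2-SVP in the gas phase, energies are told in electronic energy and a barrier is measured from the separated molecules, save where something else is named. We have two other levels on the board, M06-2X/6-311+G(d,p) and ωB97M-V/def2-TZVP. What does each of them do to this one barrier? In which direction, and by how much?

We take them in the order we wrote them down. With B3LYP-D3(BJ)/def2-SVP as the reference, M06-2X/6-311+G(d,p)//B3LYP-D3(BJ)/def2-SVP gives a barrier, counted from the separated molecules, that is 2.2 kcal/mol higher, in electronic energy in the gas phase. Next, with B3LYP-D3(BJ)/def2-SVP as the reference, ωB97M-V/def2-TZVP//B3LYP-D3(BJ)/def2-SVP gives a barrier, counted from the separated molecules, that is 3.0 kcal/mol higher, in electronic energy in the gas phase.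

What, then, are the heights themselves, level by level? One set of structures, the saddle point and the minima on both sides as optimised at B3LYP-D3(BJ)/def2-SVP, gives a barrier in electronic energy above the separated molecules in the gas phase of 4.9 kcal/mol at B3LYP-D3(BJ)/def2-SVP, 7.1 kcal/mol at M06-2X/6-311+G(d,p) and 7.9 kcal/mol at ωB97M-V/def2-TZVP.

Now the other end of the path. What energy separates the two starting molecules from the ring as drawn? From those molecules to `C=C1CCN=C1c1ccc([N+](=O)[O-])cc1`, the calculation has a -84.1 kcal/mol reaction energy in electronic energy between the separate, relaxed molecules of the two sides at B3LYP-D3(BJ)/def2-SVP in the gas phase. The next single point comes out at a -87.7 kcal/mol reaction energy in electronic energy between the separate, relaxed molecules of the two sides at M06-2X/6-311+G(d,p)//B3LYP-D3(BJ)/def2-SVP in the gas phase. And the last one stands at a -89.6 kcal/mol reaction energy in electronic energy between the separate, relaxed molecules of the two sides at ωB97M-V/def2-TZVP//B3LYP-D3(BJ)/def2-SVP in the gas phase.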